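Student: In this rearrangement a carbon group and a hydrogen both change places; how do I picture what moves when, and how high is the climb?

Tutor: Start with the drawing, `[H]/N=C\[C:9](=[N:2]/[H])[CH:8](/[C:5](C)=N/[H])[NH2:1]>>[H]/N=C\[C:9]([NH2:2])(/[C:5](C)=N/[H])/[CH:8]=[N:1]/[H]`. The carbon C8 carries the amino nitrogen N1, which bears H1, and it also carries C5, the carbon of an imine group that has a methyl group on it. Next to C8 sits C9, drawn with a double bond to N2 and bonded to a further imine carbon. In the product C5 stands on C9, and the former H1 stands on N2. Two bonds form, C9-C5 and N2-H1. Two bonds break, C8-C5 and N1-H1. The bond C8-N1 rises to a double bond, and C9-N2 drops to a single bond. The reacting atoms make a ring of six atoms at the transition state.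

A forecaster who saw only these structures reasoned as follows. The forecaster pictured the lone pair on N1 as the source of the electron push, and it reasoned that this push would set the migration of C5 going. It expected the skeleton to change while H1 would still sit on N1, so that N2 would gain negative character and would then pull H1 across. The forecaster therefore expected C8-C5 to change before N1-H1. The forecaster judged that the transition state would be central, since it thought bond breaking and bond making in the skeleton would be about equally advanced there. The forecaster concluded that the offset between the two events would give a path in two stages. For the height, the forecaster argued that the small ring of the hydrogen transfer and the bridged arrangement of C5 should both cost energy, and it expected no relay for the proton.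

Now follow the computed path. Two conventions come in here. For the energies, unless something else is named, an energy here is an electronic energy at B3LYP-D3(BJ)/def2-SVP in the gas phase, and a barrier is counted from the minimum at the reactant end of the path. For the bonds, the charges are IAO charges and the bond orders are of Wiberg's kind, in the IAO basis.

Look at the four changing bonds near the reactant end of the stretch: at 2% of the stretch of the path in which the bonds change the electronic energy at B3LYP-D3(BJ)/def2-SVP in the gas phase is 18.7 kcal/mol above the minimum at the reactant end of the path, with C9-C5 at 2.21 Å (bond order 0.07), N2-H1 at 2.13 Å (0.03), C8-C5 at 1.71 Å (0.81), N1-H1 at 1.02 Å (0.88).

Next, watch C5 between its two carbon neighbours, and watch where H1 stands between the two nitrogens: at 50% of that stretch the energy is 50.1 kcal/mol, with C9-C5 at 1.89 Å (bond order 0.41), N2-H1 at 1.87 Å (0.11), C8-C5 at 2.09 Å (0.34), N1-H1 at 1.04 Å (0.79).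

Where is the top? The transition state lies at 61% of the stretch of the path in which the bonds change. On its position: the blind forecast that the transition state would be central holds: judged by how far the bond changes have come, the transition state is central.

Do the two carbon-carbon bonds move as one? C8-C5 is half changed at 37% of the stretch of the path in which the bonds change, and C9-C5 is half changed at 55% of that stretch. The hydrogen has its own place on the path: N1-H1 is half changed at 79% of that stretch, and along the path N1-H1 and N2-H1 change together. Turning to the sequence, the blind forecast that C8-C5 would change before N1-H1 along the path holds: along the path C8-C5 changes before N1-H1.

How many stages does the path have? The forecast that the path would run in two stages does not hold: the path has a single stage.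

That leaves the height. The saddle point stands for a barrier of 51.5 kcal/mol in electronic energy above the minimum at the reactant end of the path at B3LYP-D3(BJ)/def2-SVP in the gas phase. A single-point energy on the same geometries gives a barrier of 55.7 kcal/mol in electronic energy above the minimum at the reactant end of the path at ωB97M-V/def2-TZVP//B3LYP-D3(BJ)/def2-SVP in the gas phase. As to the height, the blind forecast of 38.0 kcal/mol for the barrier in electronic energy above the minimum at the reactant end of the path at B3LYP-D3(BJ)/def2-SVP in the gas phase was 13.5 kcal/mol too low.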